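Which bonds change in this step, and what barrier does it have?

In `CC(C)[C:9]#[N+:10][CH-:8][C:1]1=[C:4]([CH3:2])CCC1>>CC(C)/[CH:9]=[N:10]/[CH:8]=[C:1]1/CCC[C:4]1=[CH2:2]`, the bond to be made is H2-C9 and the bond to be broken is H2-C2. The step drawn here, read from left to right, is a [1,6] shift of hydrogen from a methyl group, cis to the dipole on the far carbon of the vinyl group, to the nitrile carbon of a C-vinyl nitrile ylide, giving a 2-azatriene.

Start with the reactant. It has a five-membered carbon ring whose double bond joins C1 and C4. C4 carries the methyl group, C2, and H2 is one of the three hydrogens on that methyl group. C1 carries C8, a carbon with one hydrogen and the formal negative charge. C8 is bonded to N10, which has the formal positive charge, and N10 is triple-bonded to C9. C9 carries an isopropyl group and no hydrogen. Count along the chain C2, C4, C1, C8, N10, C9 and you reach six atoms, with H2 leaving one end and arriving at the other.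

In the product, C2-C4 rises to a double bond, which makes a methylene end on C4. C1-C8 rises to a double bond, and C4-C1 drops to a single bond. C9 now bears the former H2 and is double-bonded to N10, and the formal charges are gone.

Both barriers are electronic energies in the gas phase, counted from the reactant at its lowest located minimum, on geometries from B3LYP-D3(BJ)/def2-SVP. -2.4 kcal/mol: by so much this step's barrier moves from B3LYP/def2-SVP, 17.9 kcal/mol, to B3LYP-D3(BJ)/def2-SVP, 15.5 kcal/mol. Computed alike, 166 steps of its class show a median move of -1.9 kcal/mol; eight of ten moves range from -3.2 kcal/mol to -0.7 kcal/mol: this step lies inside that span. The barrier at B3LYP-D3(BJ)/def2-SVP of a next step computed alike is estimated by its barrier at B3LYP/def2-SVP with the class's median added, give or take 1.3 kcal/mol: for eight of ten or more of the counted steps the allowance was enough. With nothing added this step's barriers at B3LYP/def2-SVP and at B3LYP-D3(BJ)/def2-SVP lie 2.4 kcal/mol apart; the sum with the median, 16.0 kcal/mol, is 0.5 kcal/mol off, within the allowance. This step belongs to the 166 steps counted.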